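`CN(C)C(=O)[CH2:6][C:8](=O)[N:9]=[N+:4]=[N-:1]`

The bonds C6-N9, C6-C8 and N9-N4 are the ones to be made and broken in `CN(C)C(=O)[CH2:6][C:8](=O)[N:9]=[N+:4]=[N-:1]>>CN(C)C(=O)[CH2:6][N:9]=[C:8]=O.[N:4]#[N:1]`. As drawn, from left to right, this step is a Curtius rearrangement. The reactant is an acyl azide that carries a dimethylamide group at its other end. Two carbonyl groups stand in it, separated by the methylene carbon C6. On one side of C6 lies the amide carbonyl carbon, which bears an oxygen and the nitrogen with its two methyl groups. On the other side lies the acyl carbon C8, which bears a doubly bonded oxygen and is joined by a single bond to N9. C6 itself bears two hydrogens, and no bond to either of them changes. The azide group is drawn as the chain N9, N4, N1, with double bonds N9-N4 and N4-N1, a formal positive charge on N4 and a formal negative charge on N1. N9 bears nothing beyond C8 and N4. None of the bonds of the dimethylamide group is among those that change. In the step, C6-C8 breaks and C6-N9 forms, and the methylene carbon passes from C8 to N9, taking its two hydrogens and the dimethylamide group with it. N9-N4 breaks, and N4 and N1 leave as dinitrogen: N4-N1 rises to a triple bond and both formal charges are gone. C8-N9 rises to a double bond, and the organic product is an isocyanate in which C8 bears two double bonds and N9 bears C6. The geometries come from B3LYP-D3(BJ)/def2-SVP; the barriers, electronic energies in the gas phase, count from the reactant at its lowest located minimum. From B3LYP/def2-SVP to B3LYP-D3(BJ)/def2-SVP this step's barrier goes from 35.8 kcal/mol to 35.8 kcal/mol: by 0.0 kcal/mol. For that change the class's median is +0.3 kcal/mol over 203 steps computed alike; eight of ten lie between -0.2 kcal/mol and +0.6 kcal/mol; this step lies inside that span. Between B3LYP/def2-SVP and B3LYP-D3(BJ)/def2-SVP the class's median move is small, +0.3 kcal/mol: on a next step of this class computed alike it is the allowance that counts: 0.5 kcal/mol around the barrier at B3LYP/def2-SVP with the median added, as in eight of ten or more of these steps. Held against this step: the sum, 36.1 kcal/mol, lies 0.3 kcal/mol from the barrier at B3LYP-D3(BJ)/def2-SVP, 35.8 kcal/mol: inside the allowance. With the geometries unchanged, a better level, ωB97M-V/def2-TZVP, gives this step a barrier of 27.9 kcal/mol.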